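How high is the climb when a single thiol molecule meets this carbonyl oxide? The step as drawn: `C[C:4](C)=[O+:9][O-:5].CC(=O)OCCC[SH:6]>>CC(=O)OCCC[S:6][C:4](C)(C)[O:9][OH:5]`.

The step drawn here, read from left to right, is an addition of the S-H bond of a single thiol molecule across a carbonyl oxide, computed in the gas phase. Partner A is `C[C:4](C)=[O+:9][O-:5]`, which bears C4, O5 and O9, and partner B is `CC(=O)OCCC[SH:6]`, which bears H6 and S6.

Start with the drawing. C4 carries two methyl groups and is double-bonded to O9, which bears a positive formal charge. O9 is bonded to O5, which bears a negative one. In partner B the sulfur holds the hydrogen at one end of a three-carbon chain, and the other end of the chain carries the ester group through its oxygen. Two bonds form, C4-S6 and O5-H6, and one breaks, S6-H6. C4-O9 drops to a single bond.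

That leaves several open questions. Does an intermediate stand between the two partners and the product, or is there one passage only? How far has each bond come at the saddle point? Which partner gives up charge? What does it cost to bend each one into shape?

On the first question, the path has a single stage, and the saddle point has a single imaginary frequency of 648i cm-1. The optimised structure there has C4-S6 at 2.84 Å and O5-H6 at 1.36 Å and S6-H6 at 1.54 Å at the transition state.

How far has each bond come? Here the charges are IAO charges and the bond orders are of Wiberg's kind, in the IAO basis, at B3LYP-D3(BJ)/def2-SVP. C4-S6 stands at 20% of its change in bond order at the transition state, O5-H6 stands at 33% of its change in bond order, and S6-H6 stands at 31% of its change in bond order. Looking at the hydrogen on its way across, at the transition state, O5-H6 and S6-H6 are about equally far along, and along the path O5-H6 and S6-H6 change together. Over all three bonds, the three forming and breaking bonds have made 28% of their change in bond order on average at the transition state, and the transition state is early.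

Now the flow of charge. Partner A has given up 0.08 e of charge at the transition state, and partner B has taken up 0.08 e of charge at the transition state. At the sulfur, the calculation places -0.15 e on S6 at the reactant end of the path and -0.24 e on S6 at the transition state. The oxygen receiving the hydrogen has -0.48 e on O5 at the reactant end of the path and -0.41 e on O5 at the transition state.

Energies come next, and from here on, unless the sentence names something else, read every energy as electronic energy at ωB97M-V/def2-TZVP on geometries from B3LYP-D3(BJ)/def2-SVP in the gas phase and every barrier as measured from the complex of the two partners. What about the price of bending the partners? The electronic distortion energy of partner B at B3LYP-D3(BJ)/def2-SVP in the gas phase, 10.8 kcal/mol, is larger than that of partner A, 8.0 kcal/mol. Set against that bending price stands an electronic interaction energy of -30.0 kcal/mol between the two distorted partners at the transition state at B3LYP-D3(BJ)/def2-SVP in the gas phase.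

Back to the opening question: how high is the climb? The calculation puts it at a 6.7 kcal/mol barrier in electronic energy above the complex of the two partners at ωB97M-V/def2-TZVP//B3LYP-D3(BJ)/def2-SVP in the gas phase. And where does the step end? It ends with a reaction energy that comes to -31.7 kcal/mol in electronic energy between the minima at the two ends of the path at ωB97M-V/def2-TZVP//B3LYP-D3(BJ)/def2-SVP in the gas phase.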